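Start with me at the reactant end of the path, where you have two molecules in front of you, `OCC(F)F` and `C/C=N/c1ccc(Cl)cc1`. Here is the step as drawn, with its atoms labelled: `FC(F)[CH2:1][OH:8].C/[CH:3]=[N:6]/c1ccc(Cl)cc1>>FC(F)[CH:1]=[O:8].C[CH2:3][NH:6]c1ccc(Cl)cc1`. The step drawn here, read from left to right, is an uncatalysed transfer of two hydrogens from an alcohol to an imine.

What can you read off the left-hand side? In the alcohol, C1 carries the oxygen O8 and the hydrogen H1, and O8 carries H8. The carbon joined to C1 bears two fluorines. In the imine, C3 is joined to N6 by a double bond, C3 bears a methyl group, and N6 bears a benzene ring with a chlorine para to the nitrogen.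

Now the right-hand side, which holds `[O:8]=[CH:1]C(F)F` and `C[CH2:3][NH:6]c1ccc(Cl)cc1`. The former H1 stands on C3 and the former H8 stands on N6. So two bonds form, H1-C3 and H8-N6, and two break, H1-C1 and O8-H8. C1-O8 rises to a double bond and C3-N6 drops to a single bond. Notice that the two hydrogens leave different atoms of the alcohol and arrive at different atoms of the imine.

You will need two conventions from here on. Unless something else is named, barriers are counted from the complex of the two partners and given in electronic energy, in the gas phase, at B3LYP-D3(BJ)/def2-SVP. Bond orders are Wiberg bond orders in the IAO basis.

Walk along the path with me, and keep your eye on H8 with its bonds to O8 and N6, and on H1 with its bonds to C1 and C3. 25% into the stretch of the path in which the bonds change, the electronic energy at B3LYP-D3(BJ)/def2-SVP in the gas phase stands at 23.1 kcal/mol above the complex of the two partners; H1-C3 is 1.72 Å long (bond order 0.12), H8-N6 is 1.38 Å long (0.32), H1-C1 is 1.14 Å long (0.81), O8-H8 is 1.11 Å long (0.57).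

Where does the transition state lie? The transition state lies at 44% of the stretch of the path in which the bonds change. How high is it? The calculation gives a 31.4 kcal/mol barrier in electronic energy above the complex of the two partners at B3LYP-D3(BJ)/def2-SVP in the gas phase. Beside that figure stands a 37.9 kcal/mol barrier in electronic energy above the complex of the two partners at ωB97M-V/def2-TZVP//B3LYP-D3(BJ)/def2-SVP in the gas phase.

How far have the four bonds come there? Early or late is judged here by the bond orders: on average the four forming and breaking bonds have come 54% of their way at the transition state (early under 40%, late over 60%), which makes it central; the place on the way, in per cent of the stretch, is a second measure. Which of the two new bonds has come further at the transition state? H8-N6 is further along than H1-C3 at the transition state. And which of the two breaking bonds? O8-H8 is further along than H1-C1 at the transition state.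

Do the bonds change together or one after the other? Along the path H1-C3 lags behind H8-N6, and along the path H1-C1 lags behind O8-H8. Along the path the bonds change in one stage.

Stay with H1 now, and with its bonds to C1 and C3. 74% into the stretch of the path in which the bonds change, the electronic energy at B3LYP-D3(BJ)/def2-SVP in the gas phase stands at 19.7 kcal/mol above the complex of the two partners; H1-C3 is 1.14 Å long (bond order 0.79), H8-N6 is 1.02 Å long (0.83), H1-C1 is 1.72 Å long (0.13), O8-H8 is 1.73 Å long (0.07). The point at 74% of that stretch is not the path's end: its energy stands 11.8 kcal/mol above the minimum at the product end of the path. The calculation finds a reaction energy that comes to 7.9 kcal/mol in electronic energy between the minima at the two ends of the path at B3LYP-D3(BJ)/def2-SVP in the gas phase.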